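The bonds that form and break in this step stand in one drawing: `[Pd+:4]<-1<-2(<-[P:2](C)(C)c3ccccc3[P:5]2(C)C)(<-[CH:3](C(=O)OC)=[CH2:6]1)[c:1]1c(c(ccc1)Cl)[C@H](c1cc(O)nc(SC2CCCC2)n1)CC>>[Pd+:4]<-12<-3(<-[cH]4ccc(c([C@@H](CC)c5nc(nc(O)c5)SC5CCCC5)[c:1]34[CH2:6][C@H:3]2C(OC)=O)Cl)<-[P:5](C)(C)c2ccccc2[P:2]1(C)C`. As drawn, C1-C6 forms, Pd4-C6 breaks, Pd4-C1 loosens, Pd4-C3 goes from a dative to a single bond and C3-C6 drops from a double to a single bond. What happens here is an insertion of an alkene into a bond between cationic palladium and an aryl carbon. The ligands of Pd4 at the start include bis(dimethylphosphino)benzene. The source of the energies and coordinates is OrbMol v2, which is a neural network potential. That chelate holds the metal through P2 and P5, and each phosphorus atom carries its pair of methyl groups. Beside it sit the aryl ring, bonded to Pd4 through C1, and the alkene C3-C6, with a methyl ester on C3 and a terminal methylene at C6. The ring carbon bonded to C1 carries a stereocentre with an ethyl group and a pyrimidine, and that pyrimidine bears a hydroxy group and a cyclopentylthio group. The next ring carbon along carries a chlorine atom. This is one step of the cycle, from a complex taken as already formed. The drawing leaves several matters open. Which atoms lie opposite each other on Pd4? On Pd4, C1 lies opposite P5 at the start and C3 opposite P2 at the end; rearranged forms were not examined. How does the alkene lie before the insertion begins? At the start the alkene already lies near the plane of the other ligands, and the cost of turning it from an upright form is not counted. Does the moved ring leave the metal? The ring that moved stays on Pd4 at the end, side-on through C1 and its neighbour. What charge does the complex bear? The system carries one positive charge, and the counterion was left out. The shape at the three points comes next, beginning with the new bond. C1-C6 measures 2.05 Å at the saddle point, against 2.67 Å at the start and 1.53 Å at the end. Pd4-C1 goes from 2.07 Å at the start to 2.15 Å in the transition structure. Pd4-C6 measures 2.35 Å at the saddle point, against 2.36 Å at the start and 2.73 Å at the end. At the saddle point Pd4-C3 is 2.14 Å, at the end 2.09 Å. The alkene's own bond and the phosphorus contacts complete the picture. C3-C6 goes from 1.36 Å through 1.42 Å in the transition state to 1.53 Å. At the transition state Pd4-P5 stands at 2.29 Å; it is 2.37 Å at the start and 2.24 Å at the end. Pd4-P2 moves from 2.26 Å through 2.29 Å at the transition state to 2.34 Å. OrbMol v2 was fitted to ωB97M-V/def2-TZVPD, and a small network taught at that level on similar steps corrected its electronic energies. The angle P5-Pd4-P2 is 84° at the start, 84° in the transition state and 86° at the end. Barriers count from the first minimum, in gas-phase electronic energy, unless noted. The energy profile opens with a climb of 7.6 kcal/mol in electronic energy to the saddle point. The barrier belongs to a single initial conformer. Alongside this stands 8.0 kcal/mol as the free energy of activation at 298 K and one atmosphere (low modes treated after Grimme). Thermal terms stem from the uncorrected potential. The step ends 25.5 kcal/mol below its start in electronic energy. The free energy of the step at 298 K comes to -24.5 kcal/mol. The profile also holds 33.1 kcal/mol in electronic energy for the reverse step.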